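What is drawn comes before any claim: `c1ccc([C:1]#[N+:8][S-:5])cc1.CC(=O)[C:4](C)=[CH2:6]>>CC(=O)[C@:4]1(C)[C:1](c2ccccc2)=[N:8][S:5][CH2:6]1`. In the left-hand molecule, C1 carries a phenyl ring and is tied by a triple bond to N8. N8 bears a positive formal charge and is bonded to S5, which bears a negative one. In the other molecule, C4 carries a methyl group and an acetyl group and is double-bonded to C6, a methylene end. The step drawn here, read from left to right, is a 1,3-dipolar cycloaddition of a nitrile sulfide to an alkene.

The drawing can be checked atom by atom. C1-C4 forms and S5-C6 forms, two new bonds, so a five-membered ring of C1, N8, S5, C6 and C4 closes. C4-C6 drops to a single bond, and C1-N8 is drawn triple on the left and double on the right.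

What has to be known about a barrier for this step? Its level of theory, to begin with. The saddle point, with the acetyl carbonyl group s-trans to the reacting C4-C6 double bond, and the minima on both sides were optimised at B3LYP-D3(BJ)/def2-SVP; B3LYP/6-31G(d) and M06-2X/6-311+G(d,p) are single points on those geometries. Here the level is B3LYP-D3(BJ)/def2-SVP in the gas phase, energies are told in electronic energy and a barrier is measured from the separated molecules, save where something else is named.

What, then, does a change of level do to the barrier of this one saddle point? Take B3LYP/6-31G(d) to start with. From B3LYP-D3(BJ)/def2-SVP to B3LYP/6-31G(d)//B3LYP-D3(BJ)/def2-SVP the barrier, counted from the separated molecules, rises by 13.0 kcal/mol; both barriers are in electronic energy in the gas phase. And what of M06-2X/6-311+G(d,p)? From B3LYP-D3(BJ)/def2-SVP to M06-2X/6-311+G(d,p)//B3LYP-D3(BJ)/def2-SVP the barrier, counted from the separated molecules, rises by 3.8 kcal/mol; both barriers are in electronic energy in the gas phase.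

A shift gives a difference and leaves the starting value open. How high is the barrier at each level? Level after level on the same structures (the saddle point and the minima on both sides, from B3LYP-D3(BJ)/def2-SVP), the barrier in electronic energy above the separated molecules in the gas phase reads 2.0 kcal/mol at B3LYP-D3(BJ)/def2-SVP, 15.0 kcal/mol at B3LYP/6-31G(d) and 5.8 kcal/mol at M06-2X/6-311+G(d,p).

One question remains, and it concerns the two ends of the step: how much energy lies between the separate molecules and the closed ring? For the optimised structures, the calculation gives a -39.8 kcal/mol reaction energy at B3LYP-D3(BJ)/def2-SVP in the gas phase, in electronic energy, between the separate, relaxed molecules of the two sides. Next comes a -27.6 kcal/mol reaction energy at B3LYP/6-31G(d)//B3LYP-D3(BJ)/def2-SVP in the gas phase, in electronic energy, between the separate, relaxed molecules of the two sides. The last entry is a -44.0 kcal/mol reaction energy at M06-2X/6-311+G(d,p)//B3LYP-D3(BJ)/def2-SVP in the gas phase, in electronic energy, between the separate, relaxed molecules of the two sides.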